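Question: how far along its path does the saddle point of this step lie, and where does that place the step among others of its class?

At the reactant end of the path, before any bond has started to change, there is one molecule, and the step as drawn is `C[n:1]1[n:7][n:6][c:3](CC(F)F)[n:5]1>>C[N-:1][N+:5]#[C:3]CC(F)F.[N:7]#[N:6]`. As drawn, from left to right, this step is a loss of dinitrogen from a 2,5-disubstituted tetrazole to a nitrile imine.

The reactant, `C[n:1]1[n:7][n:6][c:3](CC(F)F)[n:5]1`, is a neutral tetrazole. Its ring is five-membered, with four nitrogens and one carbon. Going round from the nitrogen that carries the methyl group, the ring atoms are N1, N7, N6, C3 and N5, and N5 is bonded back to N1. C3 carries a two-carbon chain: a methylene carbon is bonded directly to C3, and the next carbon holds two fluorines and one hydrogen. The fluorines stand two carbons away from C3, and no reacting atom bears one. N7, N6 and N5 carry no substituent.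

Two molecules stand at the other end. One is `[N:7]#[N:6]`, dinitrogen, built from N7 and N6. The other is `C[N-:1][N+:5]#[C:3]CC(F)F`, which holds all the remaining atoms.

Two bonds must go. C3-N6 breaks, and N1-N7 breaks. Both lie in the ring, so the ring opens and N7 and N6 leave as one molecule. Each of these two bonds joins a substituted ring atom to a bare nitrogen: C3-N6 has the chain on its carbon, and N1-N7 has the methyl group on N1.

No pair of atoms that starts apart ends up bonded. The two remaining changes concern bonds already present. C3-N5 is a ring bond in the tetrazole and is drawn as a triple bond in the nitrile imine. N7-N6 is a ring bond in the tetrazole and is the triple bond of dinitrogen, all in the same step.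

In the drawn product, the atoms run in a chain from the methyl group through N1, N5 and C3 to the methylene carbon. N1 keeps its methyl group and bears a formal negative charge. N5 bears a formal positive charge and remains attached to both N1 and C3. C3 keeps its fluorinated chain throughout.

Counted from the minimum at the reactant end of the path, the energies are electronic, at B3LYP-D3(BJ)/def2-SVP in the gas phase; how far a bond has come is measured by the share made of its change in Wiberg bond order from end to end of the path. This step's barrier is 45.6 kcal/mol and its reaction energy +25.4 kcal/mol. The saddle point in numbers: C3-N6 1.81 Å (bond order 0.51) and N1-N7 2.17 Å (bond order 0.33). On the mean the two breaking bonds have come 69% of their way at the saddle point; the 74 steps of its class computed alike show a median of 68%, eight of ten between 67% and 71%: this step lies inside that span. Of these steps the half with a reaction energy of +20.4 kcal/mol or under has its saddle points at a median of 68%, the other half at 69%: within a point of each other: in this class the two halves do not part; this step is of the more uphill half. Its class beside two others computed alike, in the order of their median reaction energies; each gives that median and the median of how far the bonds have come at the saddle points: a 1,3-dipolar cycloaddition of a nitrone to an alkyne, 223 steps: -43.3 kcal/mol, 31%; a transfer of two hydrogens from formic acid to a carbonyl group, drawn as one step, 66 steps: -17.7 kcal/mol, 42%; this step's class, 74 steps: +20.4 kcal/mol, 68%. Within 3 points of the median of this step's class: there lie eight of ten or more of its steps, and so much a next step of the class has to allow for.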